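Look with me at the step on the board: `n1n2c(c(c1)CC)[n:7]cc(c2SCC)C(=O)OCC.[CH3:1][Br:3]>>CCSc1c(C(OCC)=O)c[n+:7]([CH3:1])c2c(CC)cnn21.[Br-:3]`.

The first thing the forecaster thought was that two neutral partners would become a cation and an anion. The change drawn is a displacement of halide from an alkyl halide by the ring nitrogen of a pyridine-type heteroarene. Read the drawing with care. In the substrate N7 has two ring neighbours and no methyl group, and in the bromomethane C1 is joined to Br3. On the right N7 carries a positive formal charge and Br3 stands alone as bromide. Two bonds change: N7-C1 forms and C1-Br3 breaks.

What would you make of that nitrogen? The forecaster judged N7 to be a poor nucleophile. It reasoned that the fused azole unit would accept electron density from the ring. The ester group was expected to withdraw further density. The thioether group should donate somewhat, but it was thought to sit too far off to help much. The ethyl group should add a small penalty near N7. And what would help the developing charges? The forecaster reasoned that only attraction within the ion pair and the polarisability of the fused rings would help. The forecaster inferred its barrier from these points.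

How far should the bonds stretch at the saddle point? The forecaster expected a late transition state, since the step should be uphill and the nucleophile weak. It reasoned that C1-Br3 would have to stretch strongly so that charge could pass to the bromide. N7-C1 should then be fairly advanced.

Now open the calculation. The origin of energies and coordinates is a neural network potential, OrbMol v2. Counting starts at the two partners' complex, with gas-phase free energy (298 K and 1 atm, low modes treated after Grimme), where nothing else is named.

How high is the climb? For this step the calculation finds a 35.0 kcal/mol barrier. The blind guess of 30.0 kcal/mol for the barrier lay 5.0 kcal/mol too low. The path was followed from a single initial conformer.

Next, the shape of the saddle point. Bond orders (Wiberg) and charges are from GFN2-xTB. The three reacting atoms stand with N7-C1-Br3 at 177° in the transition state. The two changing bonds carry a bond order of 0.42 for N7-C1 at the saddle point beside a bond order of 0.50 for C1-Br3. Which way has the charge moved? The substrate has given up charge at the transition state, and the bromomethane has taken up charge at the transition state.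

What about the bond that breaks? Here you have C1-Br3 measuring 1.94 Å at the reactant end and C1-Br3 at 2.51 Å at the transition state. The guess of 2.52 Å for C1-Br3 was 0.01 Å too long.

For the new bond you see N7-C1 at 1.48 Å at the end of the path and N7-C1 at 1.89 Å in the transition structure. The guess of 2.00 Å for N7-C1 lay 0.11 Å too long. The potential aims to copy ωB97M-V with def2-TZVPD.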